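Structures as drawn: `C/[N:9]=[C:2](\c1cccc(C#N)c1)[O:1][C:7](C)=O>>C[N:9]([C:2](c1cccc(C#N)c1)=[O:1])[C:7](C)=O`. On the left, C2 carries the aryl ring with its cyano group, is double-bonded to N9 and has a single bond to O1. N9 bears a methyl group. O1 links C2 to C7, the carbon of an acetyl group. On the right, N9 is bonded to its methyl group, to C2 and to C7, and O1 is a carbonyl oxygen on C2.

The step drawn here, read from left to right, is a Mumm rearrangement.

As drawn, N9-C7 forms and O1-C7 breaks, while C2-O1 rises to a double bond and C2-N9 drops to a single bond.

The forecaster reasoned that the new carbonyl at C2 would outweigh the weaker ester-type bond lost at O1. It expected the nitrogen of the product to share its lone pair with two carbonyl groups. The forecaster concluded that the step would run clearly downhill. For the climb, the forecaster pictured a tight, puckered ring at the saddle point with poor orbital overlap. That geometry should also cost conjugation in both fragments as C7 became tetrahedral.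

Now the height. Convention for these notes: unless something else is named, an energy here is an electronic energy at ωB97M-V/def2-TZVP on geometries from B3LYP-D3(BJ)/def2-SVP in the gas phase, and a barrier is counted from the reactant at its lowest located minimum. The calculation finds a 20.3 kcal/mol barrier in electronic energy above the reactant at its lowest located minimum at ωB97M-V/def2-TZVP//B3LYP-D3(BJ)/def2-SVP in the gas phase.

The blind forecast of 28.0 kcal/mol for the barrier in electronic energy above the reactant at its lowest located minimum at ωB97M-V/def2-TZVP//B3LYP-D3(BJ)/def2-SVP in the gas phase was 7.7 kcal/mol too high.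

Same saddle point, other kinds of energy. First stop is a 19.7 kcal/mol barrier in electronic energy with zero-point energy above the reactant at its lowest located minimum at ωB97M-V/def2-TZVP//B3LYP-D3(BJ)/def2-SVP in the gas phase. Then comes a 19.3 kcal/mol barrier in enthalpy above the reactant at its lowest located minimum at ωB97M-V/def2-TZVP//B3LYP-D3(BJ)/def2-SVP in the gas phase. The free energy of activation is the free-energy difference between the saddle point and the reactant, the quantity that enters a rate expression. For this step the computed value is a 20.8 kcal/mol barrier in free energy (harmonic, 1 atm) above the reactant at its lowest located minimum at ωB97M-V/def2-TZVP//B3LYP-D3(BJ)/def2-SVP in the gas phase. Beside it stands a 20.3 kcal/mol barrier in free energy (low modes after Grimme, 1 atm) above the reactant at its lowest located minimum at ωB97M-V/def2-TZVP//B3LYP-D3(BJ)/def2-SVP in the gas phase. The standard state enters with a 20.8 kcal/mol barrier in free energy (harmonic, 1 M) above the reactant at its lowest located minimum at ωB97M-V/def2-TZVP//B3LYP-D3(BJ)/def2-SVP in the gas phase and a 20.3 kcal/mol barrier in free energy (low modes after Grimme, 1 M) above the reactant at its lowest located minimum at ωB97M-V/def2-TZVP//B3LYP-D3(BJ)/def2-SVP in the gas phase.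

Next question: the level of theory. Keeping the structures of the saddle point and of the minima on both sides as B3LYP-D3(BJ)/def2-SVP gave them, the barrier in electronic energy above the reactant at its lowest located minimum in the gas phase is 17.6 kcal/mol at B3LYP-D3(BJ)/def2-SVP, 18.1 kcal/mol at B3LYP-D3(BJ)/def2-TZVP, 21.8 kcal/mol at M06-2X/6-311+G(d,p), 17.5 kcal/mol at PBE0-D3(BJ)/def2-TZVP and 20.3 kcal/mol at ωB97M-V/def2-TZVP. Shift by shift, going from B3LYP-D3(BJ)/def2-SVP to B3LYP-D3(BJ)/def2-TZVP//B3LYP-D3(BJ)/def2-SVP, in electronic energy in the gas phase, moves the barrier, counted from the reactant at its lowest located minimum, by 0.5 kcal/mol, which counts as about the same. Next, going from B3LYP-D3(BJ)/def2-SVP to PBE0-D3(BJ)/def2-TZVP//B3LYP-D3(BJ)/def2-SVP, in electronic energy in the gas phase, moves the barrier, counted from the reactant at its lowest located minimum, by 0.1 kcal/mol, which counts as about the same. And going from B3LYP-D3(BJ)/def2-SVP to M06-2X/6-311+G(d,p)//B3LYP-D3(BJ)/def2-SVP, in electronic energy in the gas phase, raises the barrier, counted from the reactant at its lowest located minimum, by 4.2 kcal/mol.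

Last, where the step leads. The step shows a reaction energy of -18.8 kcal/mol in electronic energy between the minima at the two ends of the path at ωB97M-V/def2-TZVP//B3LYP-D3(BJ)/def2-SVP in the gas phase. The same step has a reaction energy of -20.3 kcal/mol in electronic energy between the minima at the two ends of the path at B3LYP-D3(BJ)/def2-SVP in the gas phase. It also has a reaction energy of -15.4 kcal/mol in electronic energy between the separate, relaxed molecules of the two sides at ωB97M-V/def2-TZVP//B3LYP-D3(BJ)/def2-SVP in the gas phase.

The blind forecast of -16.0 kcal/mol for the reaction energy in electronic energy between the separate, relaxed molecules of the two sides at ωB97M-V/def2-TZVP//B3LYP-D3(BJ)/def2-SVP in the gas phase was 0.6 kcal/mol too low, which counts as a hit.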